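I take nothing on trust; the drawings come first. The first reaction is `N#[C:1][CH2:3]/[C:2](N)=[N:5]/N>>N#[C:1][N:5](N)[C:2](N)=[CH2:3]`, and the second reaction is `N/[C:11](O)=[C:7](\N)[CH:10]=O>>N[C@@H:11](O)[C:7](N)=[C:10]=O`. How close do the barriers of the cyano group's shift from carbon to nitrogen and of the formyl hydrogen's shift from carbon to carbon lie in electronic energy, how far apart do they lie in free energy, and whose is then the higher?

Check the first reaction atom by atom. Its reactant `N#[C:1][CH2:3]/[C:2](N)=[N:5]/N` is a chain of three carbons. C1 is the carbon of a cyano group. It hangs on the methylene carbon C3, and C3 is joined to C2. C2 bears an amino group and a double bond to N5, and N5 in turn bears an amino group of its own. Four bonds are touched. N5-C1 forms and C3-C1 breaks: the cyano group leaves the methylene carbon and lands on the imine nitrogen. C3-C2 rises to a double bond, and C2-N5 drops to a single bond. The triple bond of the cyano group is drawn alike on both sides. The product `N#[C:1][N:5](N)[C:2](N)=[CH2:3]` has what the reactant lacked: a terminal methylene group at C3, doubly bonded to C2, and a nitrogen, N5, with three single bonds, to C2, to the amino group and to the cyano carbon C1. Every hydrogen stays on the atom that held it. At the saddle point the reacting atoms C1, C3, C2 and N5 form a ring of four.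

Now the second reaction, with equal care. Its reactant `N/[C:11](O)=[C:7](\N)[CH:10]=O` is an aldehyde. C10 is the formyl carbon; it holds a double bond to oxygen, the hydrogen H10 and a single bond to C7. C7 bears an amino group and a double bond to C11, and C11 bears an amino group and a hydroxyl group. Again four bonds are touched. C11-H10 forms and C10-H10 breaks: the formyl hydrogen passes from C10 to C11, the two neighbours of C7. C7-C10 rises to a double bond, and C11-C7 drops to a single bond. The product `N[C@@H:11](O)[C:7](N)=[C:10]=O` is a ketene: C10 now holds two double bonds, one to C7 and one to oxygen, and its hydrogen is gone. C11 has become a carbon with four single bonds, to C7, to the former H10, to an amino group and to a hydroxyl group, and it is drawn as a stereocentre. The reacting atoms H10, C10, C7 and C11 form a ring of four at the saddle point.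

The bonds to hydrogen can be counted off the drawings. The cyano compound has two on C3 and two on each of its two amino groups, six in all. The aldehyde has two on each of its two amino groups, one on the hydroxyl oxygen and one on C10, again six.

Read off the drawings, the two are alike in outline. Each molecule has three carbons. In each, a group moves from one end of a three-atom unit to the other end, the double bond of the unit moves the opposite way, and nothing is added or expelled. They part in much else. What moves is a cyano group in the first reaction and a lone hydrogen atom in the second. The receiving atom is a nitrogen in the first reaction and a carbon in the second. The cyano compound holds four nitrogens and is free of oxygen; the aldehyde holds two nitrogens and two oxygens. One ends as an alkene with a cyano group on nitrogen, the other as a ketene. On the count of molecules and on the atoms at the changing bonds, one or more of the bonds that form or break in the second reaction end at a hydrogen atom, in the first reaction none does; both start from one molecule and end as one.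

All barriers here stand at ωB97M-V/def2-TZVP on geometries from B3LYP-D3(BJ)/def2-SVP in the gas phase; each barrier is counted from the minimum at the reactant end of the path. A frequency calculation at B3LYP-D3(BJ)/def2-SVP gives the zero-point and thermal terms; the temperature is 298.15 K. For the first reaction, in kcal/mol: 60.1 in electronic energy, 58.5 with zero-point energy, 58.2 as an enthalpy, 59.3 as a free energy (harmonic, 1 atm), 59.0 as a free energy (low modes after Grimme, 1 M). The second reaction's barrier in kcal/mol: electronic energy 60.7; with zero-point energy 57.1; enthalpy 57.0; free energy (harmonic, 1 atm) 57.2; free energy (low modes after Grimme, 1 M) 57.2. From 1 atm to 1 M neither free-energy barrier moves: in each reaction one species becomes one saddle point. What is left of the last step once the standard state is set aside, -0.3 in the first reaction and 0.0 kcal/mol in the second, is the low modes' treatment after Grimme.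

For the cyano shift and the hydrogen shift side by side, the two barriers, within 1.0 kcal/mol of each other in electronic energy, lie 1.8 kcal/mol apart in free energy (low modes after Grimme, 1 M), the first reaction's the higher. A sceptic asks next whether either case is an oddity among its relatives. With C1 moving across a ring of four and every hydrogen left where it was, among the 2,894 reactions from one molecule with no hydrogen among the atoms whose bonds form or break, whose changing bonds close a ring of four, the zero-point step has a median of -1.9 and its first and last tenth at -3.3 and -0.8 kcal/mol: the first reaction's, -1.6 kcal/mol, lies between these two tenths. Where H10 goes from C10 to C11, the second reaction's zero-point step, -3.6 kcal/mol, lies between the first and the last tenth of the 830 reactions from one molecule, where a hydrogen goes from carbon to carbon: median -3.7, first and last tenth -5.2 and -2.7 kcal/mol. Between the migrating cyano group and the migrating hydrogen, adding zero-point energy moves the second reaction's barrier by -3.6 and the first reaction's by -1.6 kcal/mol: the second reaction's step is the lower by 2.0 kcal/mol. Counting the bonds to hydrogen as drawn, the first reaction has six modes above 2,500 cm-1 in the reactant and six at the saddle point; the second has six and five; in both the first count equals the number of bonds to hydrogen atoms. C10-H10 breaks in the second reaction, and the modes above 2,500 cm-1 move the first reaction's barrier by +0.5 and the second's by -3.7 kcal/mol: the second reaction's part is the lower by 4.2 kcal/mol; all other modes together move the first's by -2.1 and the second's by +0.1 kcal/mol. Placed among pairs built alike, as in 79 of 100 pairs of this kind, the reaction with a hydrogen among the atoms whose bonds form or break has the lower zero-point step. The modes above 2,500 cm-1 are the stretches of the bonds to hydrogen; in the second reaction the hydrogen whose bond breaks has no such stretch at the saddle point, and that stretch's zero-point energy comes off the barrier.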